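The ring of atoms in which the bonds change can be read from the reaction as drawn: `Fc1ccc([C:1]#[N+:9][O-:2])cc1.C[C:8](C(F)(F)F)=[CH2:6]>>C[C@@:8]1(C(F)(F)F)[C:1](c2ccc(F)cc2)=[N:9][O:2][CH2:6]1`. At the saddle point the reacting atoms form a ring of five atoms: C1, N9 and O2 from one partner, C8 and C6 from the other.

What do the two partners bring? The nitrile oxide `[O-:2][N+:9]#[C:1]c1ccc(F)cc1` has a triple bond between C1 and N9, a positive formal charge on N9 and a negative formal charge on O2. A para-fluorophenyl group stands on C1. The alkene `[CH2:6]=[C:8](C)C(F)(F)F` has its double bond between C8 and C6. C8 carries a methyl group and a trifluoromethyl group, and C6 is a methylene end.

Which end meets which? In the product `C[C@:8]1(C(F)(F)F)[CH2:6][O:2][N:9]=[C:1]1c1ccc(F)cc1`, C1 is bonded to C8 and O2 is bonded to C6. The carbon with the two substituents therefore stands beside the carbon with the aryl group, and the methylene end stands beside oxygen.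

What does the product look like? It is a five-membered ring, and reading round it gives C1, N9, O2, C6 and C8. The one double bond of this ring joins C1 and N9, and neither N9 nor O2 bears a formal charge any more. C8 has four different neighbours, and the product is drawn as a single configuration.

How does each atom's count of neighbours change? C1 passes from two neighbours to three, C8 from three to four, C6 from three to four, and O2 from one to two. N9 keeps its two neighbours, C1 and O2. Two bonds form and none breaks, so the product holds every atom of both partners.

How high is the barrier of this step?

Each number in a solvent rests on single points at the gas-phase geometries, in electronic energy at B3LYP-D3(BJ)/def2-SVP, and is set against the gas phase; the barrier is counted from the complex of the two partners; up to 0.5 kcal/mol counts as about the same.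

In the calculation this step has a barrier of 17.0 kcal/mol in the gas phase.

With the conductor-like model, acetonitrile raises the barrier by 0.3 kcal/mol; toluene raises it by 0.2 kcal/mol: both count as about the same as in the gas phase.

With SMD, acetonitrile raises the barrier by 0.2 kcal/mol; toluene raises it by 0.8 kcal/mol: the first counts as about the same as in the gas phase.

Between the conductor-like model and SMD the barrier differs most for toluene: by 0.6 kcal/mol, SMD's being the higher.

Charges are IAO charges.

The labelled atoms are C1, N9 and O2 of the nitrile oxide and C8 and C6 of the alkene: C1-C8 and O2-C6 are the new bonds, C1-N9 drops to a double bond and C8-C6 drops to a single bond.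

At the transition state the labelled atoms bear 0.18 e less charge, signs aside, than at the reactant end of the path.

Of every 100 steps computed alike whose labelled atoms bear over 0.10 e less charge, signs aside, at the transition state, acetonitrile in the conductor-like model lowers the barrier in 31, leaves it about the same in 36 and raises it in 33: this step is one of the 36 with about the same barrier; in SMD acetonitrile leaves this step's barrier about the same.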